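What happens to this ring when the methyl radical meets it, and how hard is that step?

Let us begin with the groups in the drawing, `CC(OC(=O)Nc1sc(C(Nc2c(C)[nH][c:3](C)[cH:9]2)=O)c(C)n1)(C)C.[CH3:5]>>CC(OC(Nc1nc(C)c(s1)C(NC1[C@@H:9]([C:3](NC=1C)C)[CH3:5])=O)=O)(C)C`. In the substrate, the attacked atom C9 carries one hydrogen and sits between C3 and the ring carbon that bears the amide nitrogen. C3 carries a methyl group and is bonded to the ring nitrogen, which has a hydrogen of its own. C5 is the carbon of the methyl radical. In the product, C5 sits on C9, which keeps its hydrogen, and C3 is drawn as the radical centre. The ring keeps its five members.

As drawn, the step is an attack of a small carbon radical on a carbon of a five-membered aromatic ring.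

One bond forms, C9-C5, and no bond breaks as drawn. C3-C9 drops to a single bond.

That leaves some open questions. How close are C9 and C5 in the transition state? And how does C3-C9 there compare with its lengths on the two sides?

The transition state shows C9-C5 of length 2.14 Å at the saddle point, with C3-C9 measuring 1.40 Å at the transition state. The two sides of the step give a C3-C9 length of 1.37 Å at the path's start and a C3-C9 distance of 1.51 Å at the path's end. The new bond itself shows C9-C5 measuring 1.54 Å in the path's last minimum.

Now for the remaining questions: how high is the barrier, and where does the step stand once the new bond exists? Here barriers start from the isolated molecules, in gas-phase free energy (low modes after Grimme, 298 K, 1 atm). The neural network potential OrbMol v2 provided both geometries and energies.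

Adding the methyl radical to C9 costs a 21.0 kcal/mol barrier. The balance of the step is a reaction energy of 1.8 kcal/mol between the isolated, relaxed molecules of both sides. The path began from a single initial conformer. The potential approximates ωB97M-V/def2-TZVPD. To agree with DFT on similar steps, the energy of the separated reactants was raised by four tenths of a kcal/mol.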